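Notes to self on the ring closure `N/[CH:2]=[CH:1]/[CH:5]=[C:6]=O>>N[C@@H:2]1[C:6](=O)[CH:5]=[CH:1]1`.

Start with what sits where in `N/[CH:2]=[CH:1]/[CH:5]=[C:6]=O`. C2 carries the amino group and one hydrogen, and is double-bonded to C1. C1 is singly bonded to C5, and C5 is double-bonded to C6. C6 is the carbon that also holds the double bond to oxygen, so it has two cumulated double bonds. The chain of reacting carbons runs C2, C1, C5, C6, with nitrogen hanging off one end and oxygen off the other.

Now the product `N[C@@H:2]1[C:6](=O)[CH:5]=[CH:1]1`. C2-C6 forms, so the two chain ends are joined and a ring closes. C2-C1 drops to a single bond. C5-C1 rises to a double bond. C5-C6 drops to a single bond. The carbon-oxygen double bond is drawn the same on both sides, and the amino group stays on C2, which becomes a stereocentre next to the carbonyl carbon. At the saddle point the reacting atoms form a ring of four atoms.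

The saddle point and the minima on both sides were optimised at B3LYP-D3(BJ)/def2-SVP; every other level is a single point on those geometries. Questions to keep open while reading on: how high is the climb from the open chain to the saddle point? Does the closed ring lie above or below the open chain? How many kcal/mol does the barrier move when the level is swapped?

Convention for everything below: barriers are counted from the minimum at the reactant end of the path; unless something else is named they are given in electronic energy, in the gas phase, at B3LYP-D3(BJ)/def2-SVP.

Barriers come ahead of everything else. The calculation gives a 27.0 kcal/mol barrier in electronic energy above the minimum at the reactant end of the path at B3LYP-D3(BJ)/def2-SVP in the gas phase. With the other levels placed beside it, on the geometries optimised at B3LYP-D3(BJ)/def2-SVP, the saddle point's and those of the minima on both sides, the barrier in electronic energy above the minimum at the reactant end of the path in the gas phase comes to 27.5 kcal/mol at B3LYP/def2-SVP, 29.4 kcal/mol at M06-2X/def2-TZVP, 27.8 kcal/mol at ωB97M-V/def2-TZVP and 27.0 kcal/mol at B3LYP-D3(BJ)/def2-SVP.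

Reaction energies next, functional by functional. The geometry's own level yields a reaction energy of 8.2 kcal/mol in electronic energy between the minima at the two ends of the path at B3LYP-D3(BJ)/def2-SVP in the gas phase. The same functional minus its dispersion term yields a reaction energy of 8.7 kcal/mol in electronic energy between the minima at the two ends of the path at B3LYP/def2-SVP//B3LYP-D3(BJ)/def2-SVP in the gas phase. The next functional yields a reaction energy of 6.9 kcal/mol in electronic energy between the minima at the two ends of the path at M06-2X/def2-TZVP//B3LYP-D3(BJ)/def2-SVP in the gas phase. The remaining functional yields a reaction energy of 4.4 kcal/mol in electronic energy between the minima at the two ends of the path at ωB97M-V/def2-TZVP//B3LYP-D3(BJ)/def2-SVP in the gas phase.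

Finally the shifts of the barrier against the geometry's own level, same order. According to the calculation, going from B3LYP-D3(BJ)/def2-SVP to B3LYP/def2-SVP//B3LYP-D3(BJ)/def2-SVP, in electronic energy in the gas phase, moves the barrier, counted from the minimum at the reactant end of the path, by 0.5 kcal/mol, which counts as about the same. For the next functional, going from B3LYP-D3(BJ)/def2-SVP to M06-2X/def2-TZVP//B3LYP-D3(BJ)/def2-SVP, in electronic energy in the gas phase, raises the barrier, counted from the minimum at the reactant end of the path, by 2.5 kcal/mol. For the remaining one, going from B3LYP-D3(BJ)/def2-SVP to ωB97M-V/def2-TZVP//B3LYP-D3(BJ)/def2-SVP, in electronic energy in the gas phase, moves the barrier, counted from the minimum at the reactant end of the path, by 0.9 kcal/mol, which counts as about the same.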